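Let us put both arrows on the board from one starting structure, `C[C:8](=O)/[C:4](N)=[C:6](/N)[OH:3]`, and see where they part. The skeleton is a carbon-carbon double bond between C4 and C6. C4 bears an amino group and the acetyl carbon C8. C6 bears an amino group and the hydroxyl oxygen O3.

Path 2 is a fragmentation, `C[C:8](=O)/[C:4](N)=[C:6](/N)[OH:3]>>C[C:8](=O)[OH:3].N[C:6]#[C:4]N`. C8-O3 forms, while C4-C8 breaks and C6-O3 breaks. What leaves is `C[C:8](=O)[OH:3]`, and what remains is `N[C:6]#[C:4]N`, in which C6-C4 is drawn as a triple bond. The reacting atoms C8, C4, C6 and O3 close a ring of four atoms at the transition state.

Path 1 keeps everything in one molecule, `N/[C:6](O)=[C:4](\N)[C:8](=[O:9])[CH3:7]>>N[C@@:6](O)([C:4](N)=[C:8]=[O:9])[CH3:7]`. Here the methyl carbon C7 is the traveller: C7-C6 forms and C7-C8 breaks. In the product `[CH3:7][C@:6](N)(O)[C:4](N)=[C:8]=[O:9]` C6-C4 drops to a single bond and C4-C8 rises to a double bond, so we draw a cumulated unit from C4 through C8 to O9. Four of the five labelled atoms, C7, C8, C4 and C6, make the ring at the transition state; O9 stands outside it.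

So we have two four-membered rings over the same three-carbon backbone, one carrying a hydroxyl group across and one carrying a methyl group the opposite way. What do we want to know? How far apart are the changing atoms at each saddle point? Which bonds of the fragmentation have moved along and which hang back? How high is each barrier from the common starting minimum, and what does each product side come to?

We take path 2 to its saddle point. The optimised structure there has lengths of 1.59 Å for C8-O3 and 1.58 Å for C4-C8 and 2.11 Å for C6-O3 at the transition state of path 2. Before we talk of progress, a word on bookkeeping: the charges are IAO charges and the bond orders are of Wiberg's kind, in the IAO basis, at B3LYP-D3(BJ)/def2-SVP. Within the ring, C8-O3 is further along than C4-C8 at the transition state of path 2. On the other side of the ring, at the transition state of path 2, C4-C8 is less advanced than C6-O3. Where does the charge sit on the travelling oxygen and on the carbon that receives it? We find O3 with a charge of -0.58 e at the transition state of path 2 and C8 with a charge of 0.44 e.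

Now path 1. How is the methyl carbon held between its old partner and its new one? In the calculation, C7-C8 at the transition state of path 1, 2.10 Å, is shorter than C7-C6, 2.16 Å. The migrating carbon appears as C7 with a charge of -0.58 e at the transition state of path 1, and its two partners as C8 with a charge of 0.35 e and C6 with a charge of 0.41 e. As for where these saddle points lie along their paths, the transition state is central in both paths.

Now we need energies, and the convention goes on the board once: what follows is electronic energy at ωB97M-V/def2-TZVP on geometries from B3LYP-D3(BJ)/def2-SVP in the gas phase wherever nothing else is named, with each barrier counted from the minimum at the reactant end of the path. For the two barriers side by side, going from path 1 to path 2 lowers the barrier in electronic energy above the minimum at the reactant end of the path at ωB97M-V/def2-TZVP//B3LYP-D3(BJ)/def2-SVP in the gas phase by 1.7 kcal/mol, from 72.3 kcal/mol to 70.6 kcal/mol. By that count, path 2 is favoured over path 1, of the paths computed. A caution belongs beside this verdict, which stands at ωB97M-V/def2-TZVP: only three out of every four levels tried name the same winner.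

What does the geometry's own level say about each path? Path 2 has a barrier of 71.8 kcal/mol in electronic energy above the minimum at the reactant end of the path at B3LYP-D3(BJ)/def2-SVP in the gas phase on path 2. Path 1 has a barrier of 72.7 kcal/mol in electronic energy above the minimum at the reactant end of the path at B3LYP-D3(BJ)/def2-SVP in the gas phase on path 1.

The last question on the board concerns the product sides. Between the two ends of each path, the reaction energy in electronic energy between the minima at the two ends of the path at ωB97M-V/def2-TZVP//B3LYP-D3(BJ)/def2-SVP in the gas phase on path 1, 21.2 kcal/mol, is lower than that on path 2, 32.4 kcal/mol.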